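Notes to self on the ring ester that loses carbon dioxide. Look at the groups first. The drawn ring `C[C@@H:9]1[C:4](=O)[O:6][CH2:5][CH:2]=[C:3]1C(F)(F)F` has six ring atoms: C9, C4, O6, C5, C2 and C3, in that order around the ring. C9 carries a methyl group and one hydrogen, and it is bonded to the carbonyl carbon C4 on one side and to C3 on the other. C3 carries the trifluoromethyl group and is double-bonded to C2. C5 is a methylene between C2 and the ring oxygen O6, and O6 is bonded to C4. So the methyl and the trifluoromethyl group stand on neighbouring atoms, and both of those atoms are reacting atoms.

Which bonds have to change? Two bonds break, C9-C4 and C5-O6. C4 departs with both its oxygens as carbon dioxide, and O6-C4 rises to a double bond. C9-C3 rises to a double bond, C2-C5 rises to a double bond, and C3-C2 drops to a single bond. What is left is a diene. Both paths change exactly these bonds. The fork is in the alkene that comes out. The two starting rings as drawn differ only at C9, `C[C@@H]1C(=O)OCC=C1C(F)(F)F` against `C[C@H]1C(=O)OCC=C1C(F)(F)F`. These are mirror images, and either enantiomer can take either path. The E-alkene path runs `C[C@@H:9]1[C:4](=O)[O:6][CH2:5][CH:2]=[C:3]1C(F)(F)F>>C/[CH:9]=[C:3](/C(F)(F)F)[CH:2]=[CH2:5].O=[C:4]=[O:6]`. The Z-alkene path runs `C[C@H:9]1[C:4](=O)[O:6][CH2:5][CH:2]=[C:3]1C(F)(F)F>>C/[CH:9]=[C:3](\C(F)(F)F)[CH:2]=[CH2:5].O=[C:4]=[O:6]`. In the drawn products, the methyl on C9 stands across the new double bond from the trifluoromethyl group on the E-alkene path, and on the same side as that group on the Z-alkene path.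

From the structures alone, what would one expect? The forecaster reasoned that the whole question would come down to the geometry at C9 in the transition state. It reasoned that a methyl finishing beside the trifluoromethyl group on the Z-alkene path would feel that contact at close to its final severity in the transition state. The forecaster thought that the E-alkene path would carry a penalty of its own, a methyl approaching the hydrogens on C5. It argued that C5 would still be pyramidal there and that this contact would be only partly developed. The forecaster expected that the E-alkene path would have the lower barrier, and that the trifluoromethyl group beside the cis methyl would supply the gap.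

For the energies, barriers are counted from the reactant at its lowest located minimum; unless something else is named they are given in electronic energy, in the gas phase, at ωB97M-V/def2-TZVP//B3LYP-D3(BJ)/def2-SVP. The blind forecast that the E-alkene path would have the lower barrier does not hold: the barrier in electronic energy above the reactant at its lowest located minimum at ωB97M-V/def2-TZVP//B3LYP-D3(BJ)/def2-SVP in the gas phase on the Z-alkene path, 48.3 kcal/mol, is lower than that on the E-alkene path, 54.1 kcal/mol. On the size of the gap, the blind forecast of 2.5 kcal/mol for the gap by which the E-alkene path would lie below the other, both barriers taken in electronic energy above the reactant at its lowest located minimum at ωB97M-V/def2-TZVP//B3LYP-D3(BJ)/def2-SVP in the gas phase, came out 8.3 kcal/mol too large.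

Now the two saddle points. The charges are IAO charges and the bond orders are of Wiberg's kind, in the IAO basis, at B3LYP-D3(BJ)/def2-SVP. How far has each breaking bond come, and do the two bonds move in step? The transition state is central in both paths. Take the E-alkene path: it has a synchronicity of 0.74 at the E-alkene transition state. Of its two breaking bonds, C5-O6 is further along than C9-C4 at the E-alkene transition state. Now the Z-alkene path, which has a synchronicity of 0.80 at the Z-alkene transition state. Looking at the same pair of bonds, at the Z-alkene transition state, C9-C4 is less advanced than C5-O6.

Back to the energies, with both paths in view. The barrier in electronic energy above the reactant at its lowest located minimum at ωB97M-V/def2-TZVP//B3LYP-D3(BJ)/def2-SVP in the gas phase of the E-alkene path lies 5.8 kcal/mol above that of the Z-alkene path. The Z-alkene path is favoured over the E-alkene path, of the paths computed.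

What tells the two saddle points apart? The synchronicity at the E-alkene transition state, 0.74, is smaller than that at the Z-alkene transition state, 0.80. Then the other measures at the saddle point: the two paths are about the same in the mean share of their change in bond order that the two breaking bonds have made, the charge on C9, the charge on C5, the charge on O6 and the charge on C4, all at the transition state. Next, the product side of each path, the diene and carbon dioxide taken apart. The reaction energy in electronic energy between the separate, relaxed molecules of the two sides at ωB97M-V/def2-TZVP//B3LYP-D3(BJ)/def2-SVP in the gas phase on the Z-alkene path, 3.4 kcal/mol, is higher than that on the E-alkene path, 1.2 kcal/mol. A second look at the two barriers, with the geometry's own method: the barrier in electronic energy above the reactant at its lowest located minimum at B3LYP-D3(BJ)/def2-SVP in the gas phase on the Z-alkene path, 42.1 kcal/mol, is lower than that on the E-alkene path, 47.8 kcal/mol.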